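Question: for the step `[H]/N=[C:7](/C)[N:1](N=[NH2+])[C-:6]=C>>[H]/N=[C:7](/C)[C:6](=C)/[N:1]=N/N`, how close does a forecast made from the structures alone come to the computed barrier, to the two changing bond lengths and to the position of the transition state?

The forecaster could see the two drawn structures, the two bonds that change, the level and the medium. It could see no energy, no distance and no bond order from the calculation. The reactant `[H]/N=[C:7](/C)[N:1]([C-:6]=C)N=[NH2+]` is drawn with a formal negative charge on the vinyl carbon C6 and a formal positive charge on the terminal nitrogen of the chain attached to N1. The carbon C7 carries a methyl group and a double bond to an imine nitrogen, and it is bonded to N1. In the product `[H]/N=[C:7](/C)[C:6](=C)/[N:1]=N/N` no formal charge is drawn. C7 now sits on C6. The bond C6-C7 forms and the bond C7-N1 breaks, so C7 moves from N1 to the neighbouring atom C6.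

The forecaster reasoned that separated charges would be costly in the given medium and that the shift would cancel them. It thought the lone pair on the carbanion would become the new carbon-carbon bond, and that the electrons left on the nitrogen would spread toward the positive end of the chain. The forecaster argued that the double bond on the migrating carbon should let this carbon take up electron density during the shift. It reasoned that the positive group next to the nitrogen should make that nitrogen a good leaving site. From these two features the forecaster concluded that the barrier should be low. It also expected a strongly energy-releasing step and therefore an early transition state. The forming bond should then still be long at the saddle point, and the breaking bond should be stretched only slightly beyond an ordinary single bond.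

Now the calculation, beginning with the geometry. Along the computed route the path has a single stage. The forming bond is taken up at the saddle point, where the optimised structure has a C6-C7 distance of 1.91 Å at the transition state. On this length, the forecast of 2.05 Å for C6-C7 came out 0.14 Å too long, which counts as a hit. For reference, the finished bond shows a C6-C7 distance of 1.51 Å at the product end of the path.

The breaking bond starts from a C7-N1 distance of 1.49 Å at the reactant end of the path. At the saddle point the structure has a C7-N1 distance of 1.61 Å at the transition state. The forecast of 1.55 Å for C7-N1 came out 0.06 Å too short, which counts as a hit.

How far have the two bonds come in electronic terms? A convention is needed here: by bond order is meant the Wiberg bond order in the IAO basis, by charge the IAO charge, at B3LYP-D3(BJ)/def2-SVP. The analysis assigns a bond order of 0.42 for C6-C7 at the transition state and a bond order of 0.66 for C7-N1. Expressed as progress, C6-C7 has made 40% of its change in bond order, and C7-N1 has made 26% of its change in bond order. On average the two forming and breaking bonds stand at 33% of their change in bond order. Regarding the position of the saddle point on the path, the blind forecast that the transition state would be early holds: this is an early transition state.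

The charges on the three reacting atoms can be followed as well. The carbanion carbon appears as C6 with a charge of -0.18 e at the reactant end of the path and as C6 with a charge of -0.03 e at the transition state. The nitrogen appears as N1 with a charge of 0.09 e at the reactant end of the path and as N1 with a charge of -0.03 e at the transition state.

What remains is the energy, and for it a second convention applies: the level is M06-2X/def2-TZVP//B3LYP-D3(BJ)/def2-SVP in the gas phase and the energies are given in electronic energy, unless something else is named; a barrier is counted from the minimum at the reactant end of the path. Between the two end points the calculation finds a reaction energy of -62.4 kcal/mol in electronic energy between the minima at the two ends of the path at M06-2X/def2-TZVP//B3LYP-D3(BJ)/def2-SVP in the gas phase. How high is the climb to the saddle point? Two other functionals are quoted ahead of the reference level. One of them yields a barrier in electronic energy above the minimum at the reactant end of the path at B3LYP-D3(BJ)/def2-SVP in the gas phase that comes to 17.9 kcal/mol. Another yields a barrier in electronic energy above the minimum at the reactant end of the path at ωB97M-V/def2-TZVP//B3LYP-D3(BJ)/def2-SVP in the gas phase that comes to 17.5 kcal/mol. The reference level returns a barrier in electronic energy above the minimum at the reactant end of the path at M06-2X/def2-TZVP//B3LYP-D3(BJ)/def2-SVP in the gas phase that comes to 16.5 kcal/mol. As to this height, the blind forecast of 8.0 kcal/mol for the barrier in electronic energy above the minimum at the reactant end of the path at M06-2X/def2-TZVP//B3LYP-D3(BJ)/def2-SVP in the gas phase came out 8.5 kcal/mol too low.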